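How high is the barrier for this step? We put the drawing on the board and read it from the metal outward.

`[Rh+2:2]<-1<-2<-3<-4(<-[n:1]5c(-c6[cH:3]c7n(CCN(C7)C(c7ccccc7)=O)n6)cccc5)(<-[cH]5[cH]4[cH-]3[cH]2[cH]51)[O:4]C(C)=[O:5]>>[Rh+2:2]1<-2<-3<-4<-5(<-[O:4]=C(C)[OH:5])(<-[cH]6[cH]5[cH-]4[cH]3[cH]62)<-[n:1]2ccccc2-c2[c:3]1c1CN(CCn1n2)C(c1ccccc1)=O`

The drawing shows a metalation of an aromatic carbon by rhodium, with the proton passed to a bound carboxylate. At the start Rh2 carries cyclopentadienyl and acetate, and N1 of a pyridine ring sits on the same metal. That pyridine carries a pyrazole ring on the carbon beside N1, and C3, with H3 on it, is the pyrazole carbon next to that link. A saturated ring is fused to the pyrazole, and a benzoyl group sits on the amide nitrogen of that ring. Both energies and geometries were obtained with a neural network potential, OrbMol v2.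

Now we follow the atoms that move. As drawn, Rh2-C3 and H3-O5 form, and C3-H3 breaks. In the final drawing, Rh2, N1 and C3 belong to one new ring, and acetic acid stays on the metal through O4.

We write the open questions on the board. Does the metal touch C3 before H3 leaves? The drawing omits it, but at the start C3 is in contact with Rh2. What charge do we carry, and does anything balance it? The system is a cation with one charge, computed without a counterion. Which form of the acetate do we start from? The start is the form with one carboxylate arm free, and the cost of reaching it from the chelate is left out.

We take the geometry next, beginning with the new metal-carbon contact. Rh2-C3 is 2.35 Å in the starting form, 2.15 Å at the top of the barrier and 2.02 Å in the final form. Then we watch the hydrogen. C3-H3 goes from 1.08 Å in the starting form to 1.28 Å at the top of the barrier, and at the top of the barrier H3-O5 is 1.35 Å, in the final form 0.99 Å. What path does H3 take between C3 and O5? At the top of the barrier the angle C3-H3-O5 comes to 176°. What do the other contacts on the metal do? Rh2-N1 is 2.11 Å at the top of the barrier, against 2.12 Å in the starting form and 2.12 Å in the final form, and Rh2-O4 measures 2.08 Å at the top of the barrier, against 2.03 Å in the starting form and 2.14 Å in the final form. The angle O4-Rh2-C3 measures 96° at the top of the barrier, and the angle N1-Rh2-C3 moves from 78° at the top of the barrier to 78° in the final form.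

We come to the energies. OrbMol v2 aims to copy ωB97M-V/def2-TZVPD, and a small network taught at that level on like steps corrected the electronic energies. Zero-point energy is not part of the electronic energies, while a hydrogen moves in this step. Barriers count from the starting form, as gas-phase electronic energy. The step takes a climb of 8.3 kcal/mol to the saddle point. The barrier belongs to one initial conformer. The step ends 5.0 kcal/mol below its start, and that leaves a barrier of 13.3 kcal/mol for the way back.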